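Which bonds have to be made and broken in `C[C:4]#[N+:1][C-:8](c1cccc(C#N)c1)[CH:3]=[CH2:5]>>C[C:4]1=[N:1][C:8](c2cccc(C#N)c2)=[CH:3][CH2:5]1`, and what stands on each side of the arrow?

As drawn, from left to right, this step is a 1,5-electrocyclisation of a C-vinyl nitrile ylide.

The one bond to be made is C4-C5, and the drawing marks no bond as broken outright. In the reactant, C4 is the nitrile carbon and C5 is the methylene end of the vinyl group, which is attached to C8 through C3. The reactant is an open chain bearing two formal charges: plus on N1 and minus on C8. C4-C5 joins the two ends of the chain that runs through N1, C8 and C3. The product is a neutral five-membered ring with one nitrogen atom. The C4-N1 bond, triple in the reactant, is a double bond in the product. C3-C5 drops to a single bond. C8-C3 rises to a double bond. C5 is now a ring methylene group, and the formal charges on N1 and C8 are gone. Beyond the atoms of the new ring, C4 carries a methyl group and C8 carries a phenyl ring, whose cyano group stands meta to C8.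

Everything here is at B3LYP-D3(BJ)/def2-SVP in the gas phase, the geometries and harmonic frequencies too; the class is one in which one molecule becomes another; each reaction energy is the difference between the reactant and the product, each at its lowest located minimum: what the product side has, less what the reactant side has. In electronic energy the reaction energy is -43.0 kcal/mol, with zero-point energy -41.1 kcal/mol: this step's correction comes to +1.9 kcal/mol. Zero-point energy is what vibrations hold even at absolute zero; the number of molecules stays the same, so no free motion is traded for vibration: the correction comes from vibrations that have grown stiffer or softer. Over all 14,077 computed steps in which one molecule becomes another, whatever their class, none larger than 26 non-hydrogen atoms, the median of the corrections is 0.0 kcal/mol and four in five fall between -0.9 kcal/mol and +1.8 kcal/mol; where no class is known, nothing is added to the electronic reaction energy; keep a margin of 1.8 kcal/mol. Narrowed to this class (99 counted steps) the median correction is +1.9 kcal/mol and four in five fall between +1.6 kcal/mol and +2.1 kcal/mol; this step's own correction lies inside that range. To estimate the reaction energy with zero-point energy of a further step of this class, add 1.9 kcal/mol to its electronic reaction energy and allow 0.3 kcal/mol (how far that range reaches from its median); the margins told here describe the correction's spread, not the reaction energy's accuracy. Here the rule by the count of molecules leaves -43.0 kcal/mol as it stands, and the calculation gives -41.1 kcal/mol: a gap of 1.9 kcal/mol, outside that rule's margin of 1.8 kcal/mol. The class's rule on this step: -43.0 kcal/mol plus 1.9 kcal/mol gives -41.1 kcal/mol, which is the computed value to the tenth; on this step the class's rule is the closer of the two. This step's electronic reaction energy is better taken from ωB97M-V/def2-TZVP, which on the same geometries gives -52.5 kcal/mol.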